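`C=[CH:4][C:5](C)(OC[CH:1]=[O:6])[OH:9]`

Six atoms make up the ring in which the bonds change at the saddle point: C1, C4, C5, O9, H9 and O6. What has to be known about them can be read from the reactant `C=[CH:4][C:5](C)([OH:9])OC[CH:1]=[O:6]`. C5 carries a methyl group, the vinyl carbon C4, the hydroxyl oxygen O9 with H9, and an ether oxygen. That ether oxygen leads over a methylene group to the aldehyde carbon C1, which is doubly bonded to O6. In the product `C=[CH:4][CH:1]([OH:6])CO[C:5](C)=[O:9]` the vinyl group stands on C1. So C5-C4 breaks and C1-C4 forms. The proton changes its oxygen in the same step: O9-H9 breaks and O6-H9 forms. C5-O9 rises to a double bond, which leaves an acetate ester, and C1-O6 drops to a single bond, which leaves an alcohol.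

The saddle point and the minima on both sides of it were optimised at B3LYP-D3(BJ)/def2-SVP; every other level named below is a single point on those structures. A sceptic then has three questions. How does the dispersion term bear on the barrier? What does a change of level do to it? And how high is the barrier at each level?

A convention comes before any energy: energies are given in electronic energy at B3LYP-D3(BJ)/def2-SVP in the gas phase, unless something else is named, and a barrier is counted from the minimum at the reactant end of the path.

On the dispersion term, the calculation finds that at B3LYP-D3(BJ)/def2-SVP, in electronic energy, the D3(BJ) dispersion term moves the barrier, counted from the minimum at the reactant end of the path, by 0.5 kcal/mol, which counts as about the same.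

On the change of level, in electronic energy in the gas phase, the change from B3LYP-D3(BJ)/def2-SVP to ωB97M-V/def2-TZVP//B3LYP-D3(BJ)/def2-SVP raises the barrier, counted from the minimum at the reactant end of the path, by 5.4 kcal/mol.

That leaves the heights themselves: keeping the structures of the saddle point and of the minima on both sides as B3LYP-D3(BJ)/def2-SVP gave them, the barrier in electronic energy above the minimum at the reactant end of the path in the gas phase is 41.9 kcal/mol at B3LYP-D3(BJ)/def2-SVP, 42.5 kcal/mol at B3LYP/def2-SVP and 47.3 kcal/mol at ωB97M-V/def2-TZVP.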